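Bonds to make and break, by label, read off this drawing: `CCC(=O)[N-:3][N+:2](C)=[CH2:4].COC[C:8]#[CH:5]>>CCC(=O)[N:3]1[N:2](C)[CH2:4][CH:5]=[C:8]1COC`. The step drawn here, read from left to right, is a 1,3-dipolar cycloaddition of an azomethine imine to an alkyne. The azomethine imine `[CH2:4]=[N+:2](C)[N-:3]C(=O)CC` is an open chain: N3 carries the formal minus charge and a propanoyl group, N2 carries the formal plus charge and a methyl group, and N2 is double-bonded to C4, a methylene carbon. Its partner `[CH:5]#[C:8]COC` is a terminal alkyne: C5 has one hydrogen, and C8 carries a methoxymethyl group. The product `CCC(=O)[N:3]1[C:8](COC)=[CH:5][CH2:4][N:2]1C` is neutral, with no formal charges. Two bonds form: C4-C5 joins the methylene carbon to the terminal alkyne carbon, and N3-C8 joins the acylated nitrogen to the substituted alkyne carbon. No connection between atoms is gone on the product side. C4-N2 drops to a single bond. C5-C8, triple in the alkyne, is a double bond in the product. The new ring has five atoms: N3, N2, C4, C5 and C8. N3 now has three neighbours: the carbonyl carbon, N2 and C8. C8 also has three: N3, C5 and the methylene carbon of its methoxymethyl group. C4 is bonded to N2, C5 and two hydrogens. Electronic energies in the gas phase are used throughout; one set of geometries, optimised at B3LYP-D3(BJ)/def2-SVP, serves both levels; a reaction energy is the difference between the separate, relaxed molecules of the two sides. This step's reaction energy reads -59.4 kcal/mol at B3LYP/def2-SVP and -67.0 kcal/mol at B3LYP-D3(BJ)/def2-SVP; that is a shift of -7.6 kcal/mol. For this class (137 counted steps), the shift has a median of -7.9 kcal/mol, eight of ten from -9.4 kcal/mol to -6.8 kcal/mol; this step, one of those counted, lies inside that span. For a further step of this class, the estimate of the reaction energy at B3LYP-D3(BJ)/def2-SVP is the value at B3LYP/def2-SVP less 7.9 kcal/mol; the margin is 1.5 kcal/mol, that span's farthest reach from its median; it is the shift's spread that the margin measures: how near either level comes to the true value is another matter. This step by the rule: -59.4 kcal/mol less 7.9 kcal/mol comes to -67.3 kcal/mol; the calculation at B3LYP-D3(BJ)/def2-SVP has -67.0 kcal/mol; the difference, 0.3 kcal/mol, is inside the margin.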